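The forecaster had the drawn structures, the list of bonds that change, the method and the medium. It had no energy, no distance and no charge from the calculation. What the drawings show is quickly told: partner A is `CC(C)(C)[S-:6]`, which bears S6, and partner B is `[CH3:2][F:3]`, which bears C2 and F3. The whole change reads `CC(C)(C)[S-:6].[CH3:2][F:3]>>CC(C)(C)[S:6][CH3:2].[F-:3]`. The sulfur carries a formal negative charge and sits on a carbon with three methyl groups. The carbon C2 carries three hydrogens and the fluorine. S6-C2 forms, C2-F3 breaks, and fluoride is set free as `[F-]` beside the thioether `CSC(C)(C)C`.

From these drawings the forecaster pictured an attack of the sulfur on the side of the carbon opposite to the fluorine. The forecaster judged the sulfur anion to be a soft and strong nucleophile. The forecaster thought of fluoride as a reluctant leaving group, tied to carbon by a strong bond. It reasoned that the medium would give the departing anion no great help. A strong nucleophile meeting a poor leaving group should, in the forecaster's view, pull the fluorine well away from carbon before the top of the pass. The sulfur was expected to stand fairly close to the carbon by then. The forecaster concluded that the transition state would be late. For the barrier the forecaster argued that the fluoride would have to be almost free at the top, and it assumed that the starting complex of the two partners would itself be stabilised. Both points should make the climb from that complex costly.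

Now to the optimised saddle point, geometry first. The three reacting atoms make an angle S6-C2-F3 of 179° at the transition state, and the structure has a single imaginary frequency of 571i cm-1. The new bond appears there as S6-C2 at 2.49 Å at the transition state, against S6-C2 at 1.82 Å at the product end of the path. On this distance, the blind forecast of 2.35 Å for S6-C2 at the transition state came out 0.14 Å too short, which counts as a hit. The bond to fluorine starts as C2-F3 at 1.41 Å at the reactant end of the path, and the saddle point has C2-F3 at 1.84 Å at the transition state. The forecast of 1.85 Å for C2-F3 came out 0.01 Å too long, which counts as a hit.

How far have the two bonds come when counted in bond order? A word on the bookkeeping: the charges are IAO charges and the bond orders are of Wiberg's kind, in the IAO basis, at B3LYP-D3(BJ)/ma-def2-SVP (with p functions on hydrogen). The analysis shows an S6-C2 bond order of 0.47 at the transition state and a C2-F3 bond order of 0.41. In terms of progress, S6-C2 stands at 45% of its change in bond order, and C2-F3 stands at 52% of its change in bond order. Over both bonds, on average the two forming and breaking bonds stand at 49% of their change in bond order. The charges can be followed atom by atom. The sulfur is found as S6 with a charge of -0.92 e at the reactant end of the path and then as S6 with a charge of -0.61 e at the transition state. The fluorine is found as F3 with a charge of -0.37 e at the reactant end of the path and then as F3 with a charge of -0.69 e at the transition state. As to where the saddle point lies on the way from one side to the other, the blind forecast that the transition state would be late does not hold: this is a central transition state.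

What remains is the energy. For everything that comes next, the level is ωB97M-V/def2-TZVP//B3LYP-D3(BJ)/ma-def2-SVP (with p functions on hydrogen) in a conductor-like polarizable continuum model of acetonitrile and the energies are given in free energy (low modes after Grimme, 1 M), unless something else is named; a barrier is counted from the complex of the two partners; the geometries were optimised in that medium too. Across the whole step the calculation gives a reaction energy of -13.6 kcal/mol in free energy (low modes after Grimme, 1 M) between the minima at the two ends of the path at ωB97M-V/def2-TZVP//B3LYP-D3(BJ)/ma-def2-SVP (with p functions on hydrogen) in a conductor-like polarizable continuum model of acetonitrile. The climb to the saddle point comes out as a barrier of 23.5 kcal/mol in free energy (low modes after Grimme, 1 M) above the complex of the two partners at ωB97M-V/def2-TZVP//B3LYP-D3(BJ)/ma-def2-SVP (with p functions on hydrogen) in a conductor-like polarizable continuum model of acetonitrile. Regarding that height, the blind forecast of 22.0 kcal/mol for the barrier in free energy (low modes after Grimme, 1 M) above the complex of the two partners at ωB97M-V/def2-TZVP//B3LYP-D3(BJ)/ma-def2-SVP (with p functions on hydrogen) in a conductor-like polarizable continuum model of acetonitrile came out 1.5 kcal/mol too low, which counts as a hit.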